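`O=C1CC[N+:4](=[CH2:6])[N-:3]1.CNC(=O)[CH:8]=[CH2:2]>>CNC(=O)[C@@H:8]1[N:3]2C(=O)CC[N:4]2[CH2:6][CH2:2]1`

`O=C1CC[N+:4](=[CH2:6])[N-:3]1.C1CC1[CH:8]=[CH2:2]>>O=C1CC[N:4]2[CH2:6][CH2:2][C@H:8](C3CC3)[N:3]12`

One class holds both reactions shown: taken from left to right as drawn, either one is a 1,3-dipolar cycloaddition of an azomethine imine to an alkene.

The methylcarbamoyl member and the cyclopropyl member start from the same azomethine imine: a five-membered ring of two adjacent nitrogens, a carbonyl carbon and two methylene carbons, with an exocyclic methylene group on one nitrogen. In this molecule N4 bears the positive formal charge and is doubly bonded to the exocyclic carbon C6, while N3, bonded to N4 and to the ring carbonyl carbon, bears the negative formal charge. Beside it on the left-hand side stands a monosubstituted alkene, whose terminal carbon C2 is doubly bonded to C8. The right-hand side of each reaction holds one neutral bicyclic molecule, whose two five-membered rings share the nitrogen-nitrogen bond. Two bonds form, C6-C2 and N3-C8. C6-N4 drops to a single bond, C2-C8 drops to a single bond, and the formal charges on N3 and N4 are gone. The one changed group stands on C8, an atom whose bonds change: a methylcarbamoyl group, attached through its carbonyl carbon, in the methylcarbamoyl member, and a cyclopropyl group, attached through a ring carbon, in the cyclopropyl member. On the left-hand side C8 is the substituted alkene carbon; on the right-hand side it is the ring carbon bonded to N3 and C2.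

A reaction energy is, for both members, the difference between the separate, relaxed molecules of the two sides, left-hand side subtracted from right-hand side; two reaction energies within 1.0 kcal/mol of each other are too close to call; otherwise the more negative one is named as the lower; the level B3LYP-D3(BJ)/def2-SVP and electronic energy are common to the four reaction energies; in the solvent model no structure is relaxed again: reactants and products stand as optimised in the gas phase.

In the gas phase the reaction energy of the methylcarbamoyl member is -48.8 kcal/mol and that of the cyclopropyl member -45.5 kcal/mol: the methylcarbamoyl member is lower in reaction energy by 3.3 kcal/mol.

The methylcarbamoyl member's reaction energy in a conductor-like polarizable continuum model of toluene amounts to -42.8 kcal/mol, the cyclopropyl member's to -42.0 kcal/mol, 0.8 kcal/mol from each other: no lower member is named.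

The cyclopropyl member's reaction energy less the methylcarbamoyl member's equals the energy of an exchange on paper, in which the cyclopropyl member's reaction runs forwards and the methylcarbamoyl member's backwards.

The step from the gas phase to the conductor-like model of toluene changes the reaction energy of the methylcarbamoyl member by +6.0 kcal/mol and that of the cyclopropyl member by +3.5 kcal/mol; the difference was +3.3 kcal/mol and becomes +0.8 kcal/mol: a change of 2.5 kcal/mol.

In this class, where 288 pairs of 303 reactions are counted, one reaction energy shifts by 2.9 kcal/mol and a pair's difference by 0.4 kcal/mol (median sizes); in eight pairs out of ten the difference changes by 0.8 kcal/mol at most; 200 pairs can be ranked in the gas phase, and in the conductor-like model of toluene the ranking is unchanged in 184, reversed in none and lost, as too close, in 16; the pairs counted for the class include this pair.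

If a pair is a new one of this class, estimate the difference in the conductor-like model of toluene by the one in the gas phase; eight times out of ten the two lie within 0.8 kcal/mol; the ranking is kept in 184 of 200 ranked pairs; a difference changes by 0.4 kcal/mol in the median, a reaction energy on its own shifts by 2.9 kcal/mol: at least twice as much; the 0.8 kcal/mol reflects how the differences scatter, not how accurate the continuum model is.

For this pair the rule is off by 2.5 kcal/mol, a miss outside the 0.8 kcal/mol that covers eight pairs in ten; in the gas phase the lower reaction energy belongs to the methylcarbamoyl member; in the conductor-like model of toluene the call is too close.

How often such an estimate holds was counted on some computed cases of the class; for further cases it may hold less often.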